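`[Rh+2:4]<-1<-2<-3<-4(<-[n:6]5c(-c6[cH:5]cc(=O)[nH]n6)[nH]c(c6c5c(CCC)nn6C)=O)(<-[c]5([c]4([c-]1(C)[c]2([c]53C)C)C)C)[O:2]C(C(C)(C)C)=[O:1]`

My organic partner is a fused pyrazole and pyrimidinone carrying a pyridazinone ring, and it sits on Rh4 through the ring nitrogen N6. I write the step out: `[Rh+2:4]<-1<-2<-3<-4(<-[n:6]5c(-c6[cH:5]cc(=O)[nH]n6)[nH]c(c6c5c(CCC)nn6C)=O)(<-[c]5([c]4([c-]1(C)[c]2([c]53C)C)C)C)[O:2]C(C(C)(C)C)=[O:1]>>[Rh+2:4]<-1<-2<-3<-4<-5(<-[O:2]=C([OH:1])C(C)(C)C)(<-[c-]6(C)[c]5([c]2(C)[c]4(C)[c]36C)C)[c:5]2c(n[nH]c(=O)c2)-c2[n:6]1c1c(CCC)nn(C)c1c(=O)[nH]2`

What happens here is a carbon-hydrogen cleavage at rhodium in which a bound carboxylate takes the hydrogen. As drawn, Rh4-C5 and H5-O1 form, and C5-H5 breaks. At the start Rh4 bears pentamethylcyclopentadienyl and pivalate. The pivalate touches Rh4 through O2, and O1 stays off the metal. H5 sits on C5, a carbon of the pyridazinone ring, next to the bond that joins the ring systems. Both geometries and energies stem from a neural network potential named OrbMol v2.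

The forecaster had the kind of step, the drawing and a short note on the start, and no number. It saw Rh4 already holding N6 and a singly bound pivalate, with no chelate to open, and so it called the barrier moderate. It took the free carbonyl O1 as the internal base, swinging toward H5 while the metal engaged C5, and it counted the cationic metal, the electron-rich ring ligand and the acidic H5 of the electron-poor diazinone ring as help. Against this it set the heteroaryl rings, which had to come nearly coplanar, and the propyl-bearing fused ring pressing on the crowded pentamethylated ligand, and these lifted its barrier a little. For the product it weighed the new metal-aryl bond against the strong metal-carboxylate bond lost in the gas phase, with the neutral acid staying on through O2, and it looked for a step near thermoneutral, slightly downhill. At the transition state it pictured the metal-carbon bond nearly formed and the carbon-hydrogen bond clearly stretched, with the proton roughly midway to O1.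

Now the calculation. OrbMol v2 approximates ωB97M-V/def2-TZVPD, and a small network taught at that level on similar steps corrected the electronic energies. The system holds a single positive charge, and the counterion was left out. Gas-phase electronic energy is meant, measured from the starting minimum. The step crosses an activation barrier of 6.4 kcal/mol. The path began from a single initial conformer. The barrier starts from the form with a free carboxylate arm, not from the chelate. On the barrier the forecaster named 15.0 kcal/mol, which is 8.6 kcal/mol too high. The electronic energies hold no zero-point energy, while a hydrogen moves in this step. Where does the path end? The second minimum sits 16.0 kcal/mol below the first. For the end minus the start the guess came to -1.0 kcal/mol, 15.0 kcal/mol too high. I also note an activation barrier of 22.4 kcal/mol for the way back.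

Now the atoms. How far does the metal reach for C5? Rh4-C5 is 3.22 Å before the step, 2.28 Å in the transition state and 2.04 Å after the step. For Rh4-C5 at the transition state the forecast came to 2.20 Å, 0.08 Å too short. What happens to the hydrogen? C5-H5 is 1.09 Å before the step and 1.31 Å in the transition state. For C5-H5 in the transition structure the forecast stood at 1.36 Å, 0.05 Å too long. H5-O1 is 1.34 Å at the saddle point and 0.98 Å after the step. The angle C5-H5-O1 is 160° at the saddle. I check the other contacts on the metal. Rh4-N6 passes from 2.16 Å before the step to 2.17 Å at the saddle point and to 2.16 Å after the step. Rh4-O2 comes to 2.08 Å in the transition structure, against 2.00 Å before the step and 2.18 Å after the step. At the transition state the angle N6-Rh4-C5 is 77°, after the step 79°. At the transition state the angle O2-Rh4-C5 comes to 101°. At the end, Rh4 holds C5 and N6 in one ring, and the pivalic acid stays on the metal through O2. The other steps of the cycle were not computed.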